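The reaction as drawn for the chloro member is `Cl[c:3]1o[cH:1][cH:8][cH:9]1.CC(=O)OC[CH:5]=[O:2]>>CC(=O)OC[C@H:5]1[C@H:1]2O[C@:3](Cl)([CH:9]=[CH:8]2)[O:2]1`. On the furan `Cl[c:3]1[cH:9][cH:8][cH:1]o1`, C3 is the ring carbon that bears the chlorine and is bonded to the ring oxygen; C1, bonded to the same ring oxygen, bears hydrogen. The aldehyde `CC(=O)OC[CH:5]=[O:2]` has its carbonyl group at C5 and O2, and C5 bears the acetoxymethyl group. Two bonds form, C1-C5 and C3-O2, and the reacting atoms form a ring of six atoms at the transition state. C5-O2 drops to a single bond. C1-C8 drops to a single bond, C9-C3 drops to a single bond, and C8-C9 rises to a double bond. The product `CC(=O)OC[C@@H:5]1[O:2][C@@:3]2(Cl)[CH:9]=[CH:8][C@@H:1]1O2` is a bridged bicycle in which C3 carries the chlorine and two oxygens.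

Only the group on C3 changes from member to member, and it stands directly on a reacting atom. The other three furans are `CO[c:3]1[cH:9][cH:8][cH:1]o1` in the methoxy member, `Br[c:3]1[cH:9][cH:8][cH:1]o1` in the bromo member and `CS[c:3]1[cH:9][cH:8][cH:1]o1` in the methylthio member. As drawn they fall into two pairs. In the chloro and bromo members a halogen atom is bonded to C3 and carries nothing further, whereas in the methoxy and methylthio members an oxygen or a sulfur is bonded to C3 and carries a methyl group.

The forecaster reasoned that the barrier would depend on how well the group on C3 could give electron density to the ring. The methoxy group should be the strongest donor and should give the lowest barrier. The methylthio group was expected to come second because its lone pair should overlap poorly with the ring carbon. The two halogens should withdraw inductively and raise the barrier relative to those two groups. Bromine should pull less strongly than chlorine, so the bromo member should stand third; the forecaster expected that the chloro member would give the highest barrier.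

Unless the sentence names something else, read every energy as electronic energy at ωB97M-V/def2-TZVP on geometries from B3LYP-D3(BJ)/def2-SVP in the gas phase and every barrier as measured from the separated molecules. Each member's transition state is the exo one; the endo paths are not compared here. The blind forecast that the barriers would rise in the order the methoxy member, the methylthio member, the bromo member and the chloro member holds as far as the calculation tells them apart: in rising order of the barrier in electronic energy above the separated molecules at ωB97M-V/def2-TZVP//B3LYP-D3(BJ)/def2-SVP in the gas phase: the methoxy member, 13.5 kcal/mol; the methylthio member, 19.2 kcal/mol; the chloro member, 22.2 kcal/mol, and the bromo member, 23.2 kcal/mol, about the same. The barriers cover a range of 9.7 kcal/mol between the lowest and the highest value of the barrier in electronic energy above the separated molecules at ωB97M-V/def2-TZVP//B3LYP-D3(BJ)/def2-SVP in the gas phase in the series.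

The next quantity is the energy of the whole reaction. In the calculation, in rising order of the reaction energy in electronic energy between the separate, relaxed molecules of the two sides at ωB97M-V/def2-TZVP//B3LYP-D3(BJ)/def2-SVP in the gas phase: the methoxy member, -7.9 kcal/mol; the chloro member, -3.4 kcal/mol, and the bromo member, -2.8 kcal/mol, about the same; the methylthio member, -1.1 kcal/mol. Does the reaction energy go along with the barrier here? Among the four members, in three of the five pairs that differ in both, the lower barrier in electronic energy above the separated molecules at ωB97M-V/def2-TZVP//B3LYP-D3(BJ)/def2-SVP in the gas phase goes with the lower reaction energy between the separate, relaxed molecules of the two sides, in the other two with the higher: the two do not go one way together. The transition states come next.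

By bond order is meant the Wiberg bond order in the IAO basis, by charge the IAO charge, at B3LYP-D3(BJ)/def2-SVP. The transition state is central in all four members. For the new bond at C3, the optimised structures run in rising order of the share of its change in bond order that C3-O2 has made at the transition state: the methoxy member, 27%; the methylthio member, 33%, and the bromo member, 36%, and the chloro member, 36%, about the same. For the new bond at C1, the computed values run in rising order of the share of its change in bond order that C1-C5 has made at the transition state: the chloro member, 63%, and the bromo member, 64%, and the methoxy member, 65%, about the same; the methylthio member, 71%. At the transition state of the chloro member, C1-C5 is further along than C3-O2, and C1-C5 is further along than C3-O2 at the transition state of the bromo member. In the two members with a methyl group on the heteroatom, at the transition state of the methoxy member, C3-O2 is less advanced than C1-C5, and C1-C5 is further along than C3-O2 at the transition state of the methylthio member. For the carbonyl oxygen, the computed charges run in rising order of the charge on O2 at the transition state: the methoxy member, -0.57 e, and the methylthio member, -0.55 e, about the same; the bromo member, -0.50 e, and the chloro member, -0.50 e, about the same.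

The distance between the two atoms of that closing bond remains. In the computed saddle points, in rising order of the length of C3-O2 at the transition state: the bromo member, 2.05 Å, and the chloro member, 2.05 Å, about the same; the methylthio member, 2.12 Å; the methoxy member, 2.18 Å. Does the C3-O2 distance go along with the barrier here? Among the four members, in every pair that differs in both, the lower barrier in electronic energy above the separated molecules at ωB97M-V/def2-TZVP//B3LYP-D3(BJ)/def2-SVP in the gas phase goes with the longer C3-O2 distance at the transition state.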